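`C[N:1]1[C:3](=O)NC(N)[CH:9]=[CH:4]1`

C3-C9 has to form and N1-C3 has to break in the step `C[N:1]1[C:3](=O)NC(N)[CH:9]=[CH:4]1>>C/[N:1]=[CH:4]/[CH:9]1C(N)N[C:3]1=O`. Steps of two public data sets, computed anew, with the same pattern of forming, breaking and order-changing bonds between the same elements make up its class.

Notes on the reactant. It is a neutral six-membered ring, a cyclic urea: C3 carries the carbonyl oxygen and sits between N1 and a second ring nitrogen, which bears a hydrogen. N1 carries a methyl group and has no hydrogen. Going round from the second nitrogen, the next ring atom is a saturated carbon bearing an amino group and one hydrogen; then comes C9, double-bonded to C4, and C4 is bonded to N1. C9 and C4 bear one hydrogen each. C3 and C9 stand opposite each other in this ring, three bonds apart going either way round.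

Now the changes at the reacting atoms. C3 gives up N1 and takes C9 as its new partner, keeping its carbonyl oxygen and the second ring nitrogen. N1-C4 rises to a double bond, and C4-C9 drops to a single bond. At the saddle point, the reacting atoms N1, C3, C4 and C9 form a ring of four atoms. The amino group and the hydrogen on the second ring nitrogen stay where they are, and no hydrogen changes place.

The product has a new four-membered ring, a lactam made up of C3, C9, the second nitrogen and the amino-bearing carbon. C9 is now a saturated ring carbon bearing one hydrogen and, outside the ring, C4. That side chain is an open-chain imine, with the methyl group on N1.

The geometries come from B3LYP-D3(BJ)/def2-SVP; the barriers, electronic energies in the gas phase, count from the minimum at the reactant end of the path. This step's barrier reads 77.1 kcal/mol at B3LYP/def2-SVP and 77.6 kcal/mol at B3LYP-D3(BJ)/def2-SVP, a move by +0.5 kcal/mol. The class's own record, 196 steps computed alike: a median move of -0.1 kcal/mol, eight of ten from -1.3 kcal/mol to +0.7 kcal/mol: this step lies inside that span. The class's median move, -0.1 kcal/mol, is small: what counts on a next step of this class computed alike is the allowance: the barrier at B3LYP/def2-SVP with the median added came within 1.2 kcal/mol of the barrier at B3LYP-D3(BJ)/def2-SVP in eight of ten or more of these steps. For this step the sum is 77.0 kcal/mol and the barrier at B3LYP-D3(BJ)/def2-SVP 77.6 kcal/mol: 0.6 kcal/mol apart, within the allowance; without the median added the miss is 0.5 kcal/mol; this step is itself among the 196 steps counted.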